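Start with the bonds that have to be made and broken in this step, `C/[N:8]=[C:2](N)/[C:9](N)=[CH:7]\N>>C[N:8]1[C:2](N)=[C:9](N)[CH:7]1N`. Steps of two public data sets, computed anew, with the same pattern of forming, breaking and order-changing bonds between the same elements make up its class. So which bonds are they? Read the labels across the arrow. One bond is made, C7-N8, between the two ends of a chain, and no bond is broken outright. Three further bonds change their order, and you can read each of them off the drawn structures.

What does the molecule on the left look like? It is a neutral open chain with a backbone of four atoms in a row: N8, C2, C9 and C7. There is a double bond between N8 and C2, a single bond between C2 and C9, and a double bond between C9 and C7. Each backbone atom carries one substituent: a methyl group on N8 and an amino group on each of C2, C9 and C7. C7 also bears one hydrogen, and it is the one backbone atom that does. No hydrogen changes its atom, and every substituent stays where it is drawn.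

What happens to the backbone? C7-N8 forms. C9-C7 drops to a single bond. C2-C9 rises to a double bond. C2-N8 drops to a single bond. All four changes belong to the same step, and at the saddle point the reacting atoms form a ring of four atoms.

And the molecule on the right? What is new in it is a ring of four atoms, one nitrogen and three carbons, closed by C7-N8. N8 now bears its methyl group, C2 and C7. C7 now bears its hydrogen, its amino group, C9 and N8. C2 and C9 each keep their amino group. Neither side carries a formal charge.

Barriers from the minimum at the reactant end of the path, in electronic energy, in the gas phase, on geometries optimised at B3LYP-D3(BJ)/def2-SVP. -0.1 kcal/mol: by so much this step's barrier moves from B3LYP/def2-SVP, 52.1 kcal/mol, to B3LYP-D3(BJ)/def2-SVP, 52.0 kcal/mol. That move has a median of -0.1 kcal/mol in its class (261 steps computed alike) and runs from -0.7 kcal/mol to +0.4 kcal/mol in eight of ten: this step lies inside that span. A small median move, -0.1 kcal/mol: what counts on a next step of this class computed alike is the allowance, 0.6 kcal/mol around the barrier at B3LYP/def2-SVP with the median added: it held in eight of ten or more of these steps. For this step the sum is 52.0 kcal/mol and the barrier at B3LYP-D3(BJ)/def2-SVP 52.0 kcal/mol: 0.0 kcal/mol apart, within the allowance; without the median added the miss is 0.1 kcal/mol; this step is itself among the 261 steps counted.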